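Bonds to deal with in `CC/[CH:7]=[CH:5]\[O:1][CH2:6][CH:4]=[CH2:3]>>CC[C@@H:7]([CH2:3][CH:4]=[CH2:6])[CH:5]=[O:1]`: C7-C3 has to be made, O1-C6 has to be broken.

The step drawn here, read from left to right, is a Claisen-type [3,3]-sigmatropic rearrangement of an allyl vinyl or allyl aryl ether, sulfide or amine.

The left side is an open-chain ether. O1 carries an allyl group through its methylene carbon C6, which continues to C4 and the terminal methylene C3. The other substituent on O1 is a butenyl group attached through C5. C5 is double-bonded to C7, and C7 carries an ethyl group, drawn cis to O1 across that double bond. The right side is an open-chain aldehyde, with C5 as the carbonyl carbon and O1 as its oxygen. C7 bears C5, the ethyl group, one hydrogen and C3, and it is a stereocentre, drawn as a single enantiomer. C3 is now a methylene attached to C4, and C6 is the terminal alkene carbon. C5-O1 and C6-C4 each rise to a double bond. C7-C5 and C4-C3 each drop to a single bond.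

By reaction energy is meant the difference between the reactant and the product, each at its lowest located minimum; the two levels differ in how the energy is computed, not in the structures: the geometries are those of B3LYP-D3(BJ)/def2-SVP; all energies are electronic energies in the gas phase. The reaction energy of this step is -16.9 kcal/mol at M06-2X/def2-TZVP, -19.0 kcal/mol at ωB97M-V/def2-TZVP; the shift is -2.1 kcal/mol. In this class, with 2,197 steps counted, the median shift is -2.6 kcal/mol, with eight of ten between -3.4 kcal/mol and -1.4 kcal/mol; among those counted, this step lies inside that span. As to a further step of the class, its reaction energy at M06-2X/def2-TZVP less 2.6 kcal/mol stands for the one at ωB97M-V/def2-TZVP, give or take 1.2 kcal/mol (how far that span reaches from its median); it is the shift's spread that the margin measures: how near either level comes to the true value is another matter. On this step: -16.9 kcal/mol less 2.6 kcal/mol gives -19.5 kcal/mol, where ωB97M-V/def2-TZVP gives -19.0 kcal/mol, 0.5 kcal/mol away, inside the margin.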